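The bonds to be made and the bonds that lose order are named by the atom labels of the reaction as drawn: `c1ccc(O[C:7]([CH:1]=[C:5]=[O:2])=[O:9])cc1.[CH2:10]=[O:4]>>c1ccc(O[C:7]2=[CH:1][C:5](=[O:2])[O:4][CH2:10][O:9]2)cc1`. As drawn, from left to right, this step is a [4+2] cycloaddition of an alpha-oxoketene with a carbonyl compound to a 1,3-dioxin-4-one. One partner, `[O:2]=[C:5]=[CH:1][C:7](=[O:9])Oc1ccccc1`, is a phenyl ester carrying a ketene unit. Its ester carbon C7 bears the phenoxy group, a double bond to O9 and a single bond to C1. C1 carries one hydrogen and a double bond to C5, and C5 in turn holds a double bond to O2, so that C1, C5 and O2 form the ketene unit. The other partner, `[CH2:10]=[O:4]`, is formaldehyde: C10 bears two hydrogens and a double bond to O4, with no further substituent on either atom. Two bonds form. O9-C10 is a new bond from the carbonyl oxygen of the ester to the carbon of formaldehyde. C5-O4 is a new bond from the central carbon of the ketene unit to the oxygen of formaldehyde. Four atoms of the ester, O9, C7, C1 and C5, and the two atoms of formaldehyde are thereby joined in one ring. Within that chain, O9-C7 drops to a single bond, C7-C1 rises to a double bond and C1-C5 drops to a single bond. C10-O4 drops to a single bond as well. The new ring has six atoms, and its one carbon-carbon double bond lies between C7 and C1. C7 now bears the phenoxy group on that double bond, C5 bears O2 as a carbonyl oxygen beside the ring oxygen O4, and C10 is a methylene carbon between O4 and O9. Counted from the complex of the two partners: electronic energies, gas phase, geometries from B3LYP-D3(BJ)/def2-SVP throughout. The two molecules first bind to a complex that lies 4.6 kcal/mol below them at M06-2X/def2-TZVP; from the separated molecules the saddle point stands at 5.7 kcal/mol: the barriers here count from the complex, where the climb starts. At M06-2X/def2-TZVP this step's barrier is 10.3 kcal/mol, at ωB97M-V/def2-TZVP 9.2 kcal/mol: a move by -1.1 kcal/mol. Of its class 248 steps are computed alike: for them that move has a median of -1.1 kcal/mol, and eight of ten lie between -1.5 kcal/mol and -0.7 kcal/mol: this step lies inside that span. Add the class's median to a barrier at M06-2X/def2-TZVP: in eight of ten or more of these steps the sum lay within 0.4 kcal/mol of the barrier at ωB97M-V/def2-TZVP; on a next step of the class allow for as much. On this step itself 10.3 kcal/mol with the median added gives 9.2 kcal/mol, 0.0 kcal/mol from the 9.2 kcal/mol at ωB97M-V/def2-TZVP: within that allowance; without the median added the miss is 1.1 kcal/mol; this step is one of the 248 steps counted.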